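Notes to self, groups at the reacting atoms straight off the drawing: `C[N+:7](=[CH2:4])[N-:5]C(=O)C(F)(F)F.CC[C:6]#[CH:3]>>CC[C:6]1=[CH:3][N:5](C(=O)C(F)(F)F)[N:7](C)[CH2:4]1`. As drawn, from left to right, this step is a 1,3-dipolar cycloaddition of an azomethine imine to an alkyne. In the azomethine imine, C4 is a methylene end, double-bonded to N7. N7 carries a methyl group and the formal positive charge. N5, joined to N7, carries the formal negative charge and a trifluoroacetyl group, bound through its carbonyl carbon; that carbon bears the trifluoromethyl group. At the alkyne, C3 carries one hydrogen and C6 carries an ethyl group. Two bonds form: C4-C6 joins the methylene end to the alkyne carbon with the ethyl group, and N5-C3 joins the nitrogen with the trifluoroacetyl group to the alkyne carbon with the hydrogen. C4-N7 drops to a single bond. C6-C3, a triple bond in the alkyne, stands as a double bond in the product. The product has a five-membered ring with two neighbouring nitrogen atoms in it. Its drawing shows N5 and N7 with formal charges gone. The barriers told here are electronic energies, all at B3LYP-D3(BJ)/def2-SVP; every structure stays as optimised in the gas phase; a solvent model changes the energy alone; each barrier stands above the separated molecules. In the gas phase this step's barrier is 7.6 kcal/mol; in a conductor-like polarizable continuum model of toluene it is 9.7 kcal/mol: a change of +2.1 kcal/mol. Across the 187 steps counted in this class, the barrier shifts by a median of +1.7 kcal/mol, in eight of ten steps by +1.0 kcal/mol to +3.0 kcal/mol; this step, itself counted, lies within that span. Should a further step of the class come up, the estimate of the barrier in the conductor-like model of toluene is the value in the gas phase plus 1.7 kcal/mol; the margin that goes with the estimate is 1.3 kcal/mol (so far does the span reach from its median); the margin takes up the spread of the shift: how near a continuum model comes to a real solvent is another matter; at 1.3 kcal/mol the margin is over half of the median's 1.7 kcal/mol: the rule says which way the barrier shifts rather than how far. For the step at hand, 7.6 kcal/mol plus 1.7 kcal/mol gives 9.3 kcal/mol; computed in the conductor-like model of toluene, the barrier is 9.7 kcal/mol, a distance of 0.4 kcal/mol, inside the margin; without the 1.7 kcal/mol of the rule the gap is 2.1 kcal/mol.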